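`Fc1c(F)c(F)c([N:6]=[N+:3]=[N-:9])c(F)c1F.C[C:1]1=[C:4](C)C(=O)OC1=O`

Let's start at the board with the two molecules and what sits on the atoms that react. On the azide, N6 carries a benzene ring with five fluorine atoms, N3 is the middle nitrogen with the positive formal charge, and N9 is the terminal nitrogen with the negative formal charge. On the other partner, C1 and C4 are joined by a double bond. Each of them carries a methyl group and is bonded to a carbonyl carbon, and the two carbonyl carbons are tied together through a ring oxygen. That double bond lies inside a five-membered ring. We write the step as drawn: `Fc1c(F)c(F)c([N:6]=[N+:3]=[N-:9])c(F)c1F.C[C:1]1=[C:4](C)C(=O)OC1=O>>C[C@:1]12C(=O)OC(=O)[C@@:4]1(C)[N:9]=[N:3][N:6]2c1c(F)c(F)c(F)c(F)c1F`. The step drawn here, read from left to right, is a 1,3-dipolar cycloaddition of an azide to an alkene.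

Reading across the arrow, we see two new bonds: N6-C1 forms and N9-C4 forms. C1-C4 drops to a single bond, and N6-N3 drops to a single bond. At the saddle point between the two sides, the reacting atoms form a ring of five atoms. We have that structure and the minima on both sides as optimised at B3LYP-D3(BJ)/def2-SVP. Every other level on our board is a single point on those geometries.

Our questions are plain. How high does the saddle point stand above the separated molecules at the geometry's own level? What does the reaction energy come to there? And how far do these numbers differ from level to level?

The setting, unless another is named: electronic energy, B3LYP-D3(BJ)/def2-SVP, the gas phase, with a barrier measured from the separated molecules. Starting there, the calculation gives a barrier that comes to 11.1 kcal/mol in electronic energy above the separated molecules at B3LYP-D3(BJ)/def2-SVP in the gas phase. For the two sides of the arrow we write down a reaction energy of -18.0 kcal/mol in electronic energy between the separate, relaxed molecules of the two sides at B3LYP-D3(BJ)/def2-SVP in the gas phase.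

Now we keep the geometries and turn to a single point. That single point gives a barrier that comes to 21.6 kcal/mol in electronic energy above the separated molecules at M06-2X/def2-TZVP//B3LYP-D3(BJ)/def2-SVP in the gas phase. For the two sides it has a reaction energy of -16.2 kcal/mol in electronic energy between the separate, relaxed molecules of the two sides at M06-2X/def2-TZVP//B3LYP-D3(BJ)/def2-SVP in the gas phase. Set against B3LYP-D3(BJ)/def2-SVP, M06-2X/def2-TZVP//B3LYP-D3(BJ)/def2-SVP raises the barrier, counted from the separated molecules, by 10.5 kcal/mol; both barriers are in electronic energy in the gas phase.

We keep those geometries for one more single point. Here we write down a barrier that comes to 17.3 kcal/mol in electronic energy above the separated molecules at ωB97M-V/def2-TZVP//B3LYP-D3(BJ)/def2-SVP in the gas phase. Beside it goes a reaction energy of -22.0 kcal/mol in electronic energy between the separate, relaxed molecules of the two sides at ωB97M-V/def2-TZVP//B3LYP-D3(BJ)/def2-SVP in the gas phase. Set against B3LYP-D3(BJ)/def2-SVP, ωB97M-V/def2-TZVP//B3LYP-D3(BJ)/def2-SVP raises the barrier, counted from the separated molecules, by 6.2 kcal/mol; both barriers are in electronic energy in the gas phase.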